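The step is drawn as `c1(-c2ccccc2)c(OC[CH:7]=[CH2:4])[c:1]c(C(O)=O)c(C)n1>>c1ccccc1-c1c2[c:1]([C@@H:7]([CH2:4])CO2)c(c(C)n1)C(O)=O`. In the reactant, C1 is the radical centre of the pyridine ring, a ring carbon with no hydrogen and no substituent. One neighbour of C1 bears the carboxylic acid group. The other bears the ether oxygen of the allyl group, in which a methylene links the oxygen to C7, and C7 is double-bonded to the terminal carbon C4. The methyl and phenyl groups sit on ring carbons further from C1. One new bond must form, C7-C1, and C4-C7 falls to a single bond. In the product, C4 is a methylene end that carries the unpaired electron.

What happens here is a closure of a five-membered ring by an aryl radical onto an allyl group.

The forecaster reasoned that aryl radicals of this kind are very reactive. It argued that the step swaps a weak alkene pi bond for a strong carbon-carbon bond, and it expected a strongly exothermic reaction. It expected the barrier to come mainly from twisting the short chain toward C1, and it judged that electronic resistance would play no great part. The forecaster pictured an early transition state with C7-C1 long, and it thought the short tether would pull that bond somewhat tighter than in an intermolecular addition.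

How long are the two bonds in the calculation? The alkene bond shows C4-C7 at 1.32 Å at the path's start. Against that, the optimised geometry shows C7-C1 at 2.32 Å in the transition state and C4-C7 at 1.34 Å at the transition state. The guess of 2.30 Å for C7-C1 turned out 0.02 Å too short. The closed ring carries C7-C1 of length 1.52 Å at the path's end and C4-C7 at 1.48 Å at the end of the path.

Now the height of the step. Barriers start from the reactant-side minimum, as gas-phase electronic energy. Both energies and geometries were computed with a neural network potential, OrbMol v2. The calculation arrives at a barrier that comes to 2.4 kcal/mol. The blind guess of 5.0 kcal/mol for the barrier turned out 2.6 kcal/mol too high. For the overall step there is a reaction energy that comes to -33.3 kcal/mol from one end of the path to the other. The path was traced from a single starting conformer. The potential was built to copy ωB97M-V/def2-TZVPD.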